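Two bonds have to break in `O=[c:8]1[o:3][c:7](-c2ccc(Cc3ccccc3)o2)[n:2][s:4]1>>O=[C:8]=[O:3].c1ccc(Cc2ccc([C:7]#[N+:2][S-:4])o2)cc1`, C7-O3 and S4-C8, and no pair of atoms that is unbonded on the reactant side has to be joined. As drawn, from left to right, this step is a loss of carbon dioxide from a 1,3,4-oxathiazol-2-one to a nitrile sulfide.

The reactant `O=[c:8]1[o:3][c:7](-c2ccc(Cc3ccccc3)o2)[n:2][s:4]1` holds a five-membered ring of two carbons, one oxygen, one nitrogen and one sulfur. In this ring, O3 lies between C7 and C8, and S4 lies between N2 and C8. C8 bears a carbonyl oxygen outside the ring. C7 bears a furan ring, joined through the furan carbon next to the furan oxygen. The other carbon next to that oxygen carries a methylene group, which in turn carries a phenyl ring. The reactant has no formal charges.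

The product side holds two separate molecules. One is carbon dioxide, `O=[C:8]=[O:3]`, in which C8 is doubly bonded to the former carbonyl oxygen and to O3: C8-O3 rises to a double bond. The other is `[S-:4][N+:2]#[C:7]c1ccc(Cc2ccccc2)o1`, an open chain in which C7 has two neighbours, the furan carbon and N2. C7-N2 is a triple bond on this side. S4 now has N2 as its sole neighbour. N2 carries a formal positive charge and S4 a formal negative charge.

The geometries come from B3LYP-D3(BJ)/def2-SVP and stay the same at both levels; the comparison is of electronic energies in the gas phase; reaction energies are differences between the separate, relaxed molecules of the two sides. At M06-2X/def2-TZVP this step's reaction energy is 17.1 kcal/mol; at ωB97M-V/def2-TZVP it is 21.8 kcal/mol: a shift of +4.7 kcal/mol. Among the 261 steps counted for this class, the median shift is +4.7 kcal/mol, with eight of ten between +4.4 kcal/mol and +5.0 kcal/mol; among those counted, this step lies inside that span. Given a further step of the class, the estimate of the reaction energy at ωB97M-V/def2-TZVP is the value at M06-2X/def2-TZVP plus 4.7 kcal/mol, usually to within 0.3 kcal/mol, that span's farthest reach from its median; the margin is on the shift between the two levels alone, not on how accurate either level is. On this step 17.1 kcal/mol plus 4.7 kcal/mol gives 21.8 kcal/mol, which is the value computed at ωB97M-V/def2-TZVP to the tenth.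

How often such an estimate holds was counted on some computed cases of the class; for further cases it may hold less often.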